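Which bonds have to change in `N#C[C:2](=[CH2:8])[CH-:9][N+:5]#[C:7]c1ccccc1>>N#C[C:2]1=[CH:9][N:5]=[C:7](c2ccccc2)[CH2:8]1`, and what margin do I keep on the barrier of a further step of this kind?

One bond has to be made, C7-C8, and no bond is broken outright. As drawn, from left to right, this step is a 1,5-electrocyclisation of a C-vinyl nitrile ylide. The reactant `[CH2:8]=[C:2](C#N)[CH-:9][N+:5]#[C:7]c1ccccc1` is an open chain with two formal charges: C9 bears one hydrogen and the negative charge, and N5 bears the positive charge. C9 is joined to N5 on one side and to C2 on the other. N5 is triply bonded to C7, which carries the phenyl group. C2 carries the cyano group and is doubly bonded to C8, a methylene end. C7 and C8 are the two ends of the chain that have to meet. The new bond C7-C8 closes a five-membered ring made of C2, C9, N5, C7 and C8. C7-N5 becomes a double bond. C2-C8 drops to a single bond. C9-C2 rises to a double bond. The product `N#C[C:2]1=[CH:9][N:5]=[C:7](c2ccccc2)[CH2:8]1` is neutral, and its ring holds C7 as a carbon bearing the phenyl group, doubly bonded to N5 and singly bonded to C8.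

Both barriers start from the reactant at its lowest located minimum; B3LYP-D3(BJ)/def2-SVP, gas phase, is the level of geometries, harmonic frequencies and energies alike; in this class one molecule passes through the saddle point. The zero-point energy is the vibrational energy left at absolute zero; the saddle point's share less the starting point's is added to the electronic barrier. On this step a correction of -0.3 kcal/mol links the electronic barrier, 10.7 kcal/mol, to the barrier with zero-point energy, 10.4 kcal/mol. Counted over 145 of the class's steps, the correction has a median of -0.4 kcal/mol; the middle four fifths reach from -0.6 kcal/mol to -0.2 kcal/mol; the step told here lies inside that range. With 0.4 kcal/mol taken off, the electronic barrier met the barrier with zero-point energy within 0.2 kcal/mol in at least four of five counted steps; the same serves for a further step of the class. 10.7 kcal/mol less 0.4 kcal/mol leaves 10.3 kcal/mol; computed: 10.4 kcal/mol; the gap, 0.1 kcal/mol, lies inside the margin.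

How often such an estimate holds was counted on some computed cases of the class; for further cases it may hold less often.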